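How close do the reacting atoms stand at the saddle point of this step, and what does it cost to reach that arrangement?

The structures have to be on the table before anything else: `O=C1N(c2c(F)cc(Cl)c(c2)O[C@H](C)[C:9]#[CH:7])C(=O)C2CCCCC1=2.[N-:2]=[N+:6]=[N:4]c1ccc(OC)cc1>>c1c(N2C(C3CCCCC=3C2=O)=O)c(cc(Cl)c1O[C@@H]([c:9]1[n:4]([n:6][n:2][cH:7]1)-c1ccc(OC)cc1)C)F`

Read left to right, the step is a cycloaddition of an azide to a terminal alkyne that gives the 1,5-triazole.

What can be read off the drawing? The terminal alkyne carbon C7 carries only a hydrogen. Its neighbour C9 carries a carbon that bears a methyl group and an oxygen. That oxygen leads to a benzene ring with a chlorine, a fluorine and a ring nitrogen flanked by two carbonyl groups. In the azide, N4 carries the methoxyphenyl ring, N6 is the central nitrogen and N2 is the terminal one. The new bonds are C7-N2 and C9-N4, and in the product C7, C9, N2, N4 and N6 make up one ring. In the reactants C7-C9 is drawn as a triple bond and N6-N2 as a double bond.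

A sceptic wants each open point settled by a number. Do the new bonds have equal lengths at the saddle point? What are their bond orders? What has become of the drawn multiple bonds? Which partner gives electrons? Behind geometries and energies stands OrbMol v2 (a neural network potential). The potential was fitted to ωB97M-V with def2-TZVPD. A small network trained on related steps at the potential's target DFT level corrected both geometries and energies.

Take the lengths. C9-N4 at the transition state, 2.19 Å, is longer than C7-N2, 2.06 Å. For scale, the product has C7-N2 at 1.36 Å at the product end and a C9-N4 distance of 1.36 Å in the path's last minimum.

To put a measure of bonding beside the distances, note that bond orders (Wiberg) and charges were computed with GFN2-xTB. The new bonds come out as C7-N2 with a bond order of 0.32 in the transition structure and C9-N4 with a bond order of 0.23. The drawn multiple bonds appear as C7-C9 with a bond order of 2.56 and N6-N2 with a bond order of 2.07.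

Does charge move between the partners, and in which direction? The substrate has given up electron density at the transition state, and the anisyl azide has taken up electron density at the saddle point.

The opening question also has an energy half, and a geometry cannot settle that.

For the energies, the measure is gas-phase electronic energy, from the complex of the two partners.

This step has a 24.4 kcal/mol barrier. The start is one located arrangement of the partners, in one conformer, which need not be the lowest.

What remains is the product side, and there the computation gives a -65.4 kcal/mol reaction energy, from the first minimum to the last.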